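A: Start with what the forecaster had in front of it: the structures, the bonds that change, the level, the medium and the question. It saw no number of the calculation, no length, no energy and no charge. The step it looked at is this: `CCc1ccc(/[C:3]([N:7]=[N+:8]=[N-:4])=[N:9]\C)cc1>>CCc1ccc(-[c:3]2[n:7][n:8][n:4][n:9]2C)cc1`

B: What kind of step is that?

A: As drawn, from left to right, this step is an azide-tetrazole ring closure.

B: Read the left side for me, atom by atom.

A: C3 carries a benzene ring with an ethyl group in the para position. C3 is drawn double-bonded to N9, which bears a methyl group, and single-bonded to N7. N7 opens the azide chain, which runs on through N8 to N4 at its free end.

B: And the right side?

A: The drawn product has a five-membered ring of one carbon and four nitrogens. The benzene ring sits on that carbon and the methyl group on a ring nitrogen. The new bond is N9-N4, which joins the methyl-bearing nitrogen to the free end of the azide.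

B: What did the forecaster make of all that?

A: The forecaster reasoned that the open chain already held all the ring atoms in one conjugated array. It expected the drawn geometry to let the azide curl back over N9. The forecaster judged that the aryl group would neither speed nor impede the closure much. It thought the para ethyl group too remote to count for much.

B: Where did it think the cost would lie?

A: It reasoned that the barrier would be set mainly by bending the azide and pyramidalizing N9, while some conjugation was lost. It guessed one figure for that barrier and one for the forming distance. The forecaster pictured a noticeably bent azide and a transition state sitting centrally between reactant and product.

B: How high is the barrier, then?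

A: The level is ωB97M-V/def2-TZVP//B3LYP-D3(BJ)/def2-SVP in the gas phase and the energies are given in free energy (harmonic, 1 M), unless something else is named; a barrier is counted from the reactant at its lowest located minimum. For this step the calculation gives a 14.1 kcal/mol barrier in free energy (harmonic, 1 M) above the reactant at its lowest located minimum at ωB97M-V/def2-TZVP//B3LYP-D3(BJ)/def2-SVP in the gas phase. The blind forecast of 18.0 kcal/mol for the barrier in free energy (harmonic, 1 M) above the reactant at its lowest located minimum at ωB97M-V/def2-TZVP//B3LYP-D3(BJ)/def2-SVP in the gas phase lies 3.9 kcal/mol over the calculated value.

B: And the balance over the whole step?

A: The step comes with a reaction energy in free energy (harmonic, 1 M) between the separate, relaxed molecules of the two sides at ωB97M-V/def2-TZVP//B3LYP-D3(BJ)/def2-SVP in the gas phase that comes to -21.1 kcal/mol.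

B: Is there one saddle point on the way?

A: The transition state has a single imaginary frequency of 283i cm-1. The path has a single stage.

B: How close are the two nitrogens that meet?

A: The optimised structure has an N9-N4 distance of 2.20 Å at the transition state. The forecast of 2.05 Å for N9-N4 is 0.15 Å shorter than the calculated value and counts as a hit. The finished ring has an N9-N4 distance of 1.35 Å at the product end of the path.

B: What charges do those two atoms carry?

A: Bond orders are Wiberg bond orders in the IAO basis and charges are IAO charges, at B3LYP-D3(BJ)/def2-SVP. The two atoms start with a charge of -0.32 e on N9 at the reactant end of the path and a charge of -0.14 e on N4. Next come a charge of -0.25 e on N9 at the transition state and a charge of -0.08 e on N4.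

B: How far have the bonds come?

A: The ring bond and its neighbours appear as N9-N4 with a bond order of 0.32, C3-N7 with a bond order of 1.08 and N9-C3 with a bond order of 1.73. Beside them stands N8-N4 with a bond order of 2.20. N9-N4 stands at 23% of its change in bond order. The blind forecast that the transition state would be central does not hold: the transition state is early.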